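`Fc1cccc([CH2:3]/[CH:9]=[CH:4]\[CH:5]=[CH2:2])c1`

What has to be made and what has to be broken? H3-C3 breaks and H3-C2 forms: a hydrogen leaves the carbon next to the fluorinated ring and arrives at the methylene end of the chain. Written with its labels, the step is `Fc1cccc([CH2:3]/[CH:9]=[CH:4]\[CH:5]=[CH2:2])c1>>Fc1cccc(/[CH:3]=[CH:9]\[CH:4]=[CH:5]/[CH3:2])c1`.

What else must change for the valences to stay in order? C3-C9 rises to a double bond and C9-C4 drops to a single bond. C4-C5 rises to a double bond and C5-C2 drops to a single bond. The reactant `[CH2:2]=[CH:5]/[CH:4]=[CH:9]\[CH2:3]c1cccc(F)c1` thus becomes the product `[CH3:2]/[CH:5]=[CH:4]\[CH:9]=[CH:3]/c1cccc(F)c1`, in which C2 is a methyl carbon and C3 is joined to the ring and doubly bonded to C9.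

The drawing says which bonds change; it says nothing about the price. Before any energy is quoted, a sceptic asks what kind of number it is and from where it is counted. The convention is this: the level is B3LYP-D3(BJ)/def2-SVP in the gas phase and the energies are given in electronic energy, unless something else is named; a barrier is counted from the reactant at its lowest located minimum. The saddle point and the minima on both sides were optimised at that level, and each of the other levels is a single point on those structures.

How high is the climb at the level that found the structures? There the hydrogen shift has a barrier of 33.4 kcal/mol in electronic energy above the reactant at its lowest located minimum at B3LYP-D3(BJ)/def2-SVP in the gas phase.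

A barrier is always a barrier at some level. What do the other levels say of this same saddle point? Going through them by name, the next one yields a barrier of 36.4 kcal/mol in electronic energy above the reactant at its lowest located minimum at M06-2X/6-31G(d)//B3LYP-D3(BJ)/def2-SVP in the gas phase. With the other basis set the result is a barrier of 36.8 kcal/mol in electronic energy above the reactant at its lowest located minimum at M06-2X/6-311+G(d,p)//B3LYP-D3(BJ)/def2-SVP in the gas phase. The remaining level comes out with a barrier of 37.7 kcal/mol in electronic energy above the reactant at its lowest located minimum at ωB97M-V/def2-TZVP//B3LYP-D3(BJ)/def2-SVP in the gas phase.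

Where does the product lie against the reactant? At the level of the geometries the step has a reaction energy of -4.5 kcal/mol in electronic energy between the separate, relaxed molecules of the two sides at B3LYP-D3(BJ)/def2-SVP in the gas phase. The single points then give a reaction energy of -3.8 kcal/mol in electronic energy between the separate, relaxed molecules of the two sides at M06-2X/6-31G(d)//B3LYP-D3(BJ)/def2-SVP in the gas phase and a reaction energy of -2.8 kcal/mol in electronic energy between the separate, relaxed molecules of the two sides at M06-2X/6-311+G(d,p)//B3LYP-D3(BJ)/def2-SVP in the gas phase. The final entry is a reaction energy of -2.3 kcal/mol in electronic energy between the separate, relaxed molecules of the two sides at ωB97M-V/def2-TZVP//B3LYP-D3(BJ)/def2-SVP in the gas phase.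

How far does each barrier stand from that of the geometry's own level? Set against B3LYP-D3(BJ)/def2-SVP, M06-2X/6-31G(d)//B3LYP-D3(BJ)/def2-SVP raises the barrier, counted from the reactant at its lowest located minimum, by 3.1 kcal/mol, both in electronic energy in the gas phase. Set against B3LYP-D3(BJ)/def2-SVP, M06-2X/6-311+G(d,p)//B3LYP-D3(BJ)/def2-SVP raises the barrier, counted from the reactant at its lowest located minimum, by 3.4 kcal/mol, both in electronic energy in the gas phase. Set against B3LYP-D3(BJ)/def2-SVP, ωB97M-V/def2-TZVP//B3LYP-D3(BJ)/def2-SVP raises the barrier, counted from the reactant at its lowest located minimum, by 4.4 kcal/mol, both in electronic energy in the gas phase.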